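Which bonds have to be made and broken in `C[N:4]=[C:2]=NCC#N.[O:7]=[CH:5][OH:8]>>C[NH:4]/[C:2](=N/CC#N)[O:7][CH:5]=[O:8]`?

As drawn, from left to right, this step is an addition of a carboxylic acid to a carbodiimide over a ring of six, giving the O-acylisourea.

Two bonds are new on the product side, N4-H8 and C2-O7, and one is gone, O8-H8.

What are the two molecules on the left? `C[N:4]=[C:2]=NCC#N` is the carbodiimide, with C2 as its central carbon and N4 as one of its two nitrogens. N4 carries a methyl group, and the other nitrogen carries a cyanomethyl group. `[O:7]=[CH:5][OH:8]` is formic acid: C5 carries a hydrogen, O7 is the carbonyl oxygen, and O8 is the hydroxyl oxygen, which bears H8.

What stands on the right? There is one molecule, `C[NH:4]/[C:2](=N/CC#N)[O:7][CH:5]=[O:8]`. The C2-O7 bond joins the carbon of the former carbodiimide to the former acid, and the former H8 stands on N4 beside the methyl group.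

What becomes of the bonds between the reacting atoms? N4-C2 drops to a single bond. O7-C5 drops to a single bond, and C5-O8 rises to a double bond. The two oxygens of the acid have traded roles: O7 is the link to C2, and O8 is the carbonyl oxygen of a formyl group on O7.

A single level serves throughout, B3LYP-D3(BJ)/def2-SVP in the gas phase, for geometries and harmonic frequencies too; both reaction energies are differences between the separate, relaxed molecules of the two sides, product side less reactant side; the class is one in which two molecules become one; each species counts as an ideal gas at 1 atm, 298.15 K; what is called the entropy term is minus the temperature times the change of entropy: plus where entropy is lost, minus where it is gained.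

The correction of this step is +15.6 kcal/mol: its reaction energy is -22.9 kcal/mol in electronic energy and -7.3 kcal/mol in free energy.

By itself the entropy term is +13.5 kcal/mol: of two molecules' translation and rotation only one molecule's is left in the product; the rest of the correction, +2.1 kcal/mol, is zero-point energy and thermal enthalpy.

Taking every class together, over 30,148 computed steps in which two molecules become one, none larger than 28 non-hydrogen atoms, the corrections centre on a median of +18.1 kcal/mol, with four in five between +16.0 kcal/mol and +19.8 kcal/mol; so the rule by the count of molecules reads, for a step of no known class: its electronic reaction energy plus 18.1 kcal/mol, with 2.1 kcal/mol as the margin. That margin comes from the classes counted, most of them cycloadditions, and does not hold for every class: many steps that join two molecules add only about 15 kcal/mol.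

Within the class, over 71 counted steps, the correction has its median at +15.3 kcal/mol; +14.6 kcal/mol to +16.4 kcal/mol holds four of five; the step told here stands inside that range.

The reaction energy in free energy of a further step of this class is estimated as its electronic reaction energy plus 15.3 kcal/mol, the margin being 1.1 kcal/mol, that range's farthest reach from its median, which covers at least four in five of the counted steps; a margin here is on the correction alone, not on the reaction energy's own accuracy.

On this step the rule by the count of molecules gives -4.8 kcal/mol against -7.3 kcal/mol computed: 2.5 kcal/mol apart, outside the count's margin of 2.1 kcal/mol.

The class's rule on this step: -22.9 kcal/mol plus 15.3 kcal/mol gives -7.6 kcal/mol, which lies 0.3 kcal/mol from the computed -7.3 kcal/mol, inside the class's margin of 1.1 kcal/mol; of the two the class's rule lands nearer.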